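What happens, bond by bond, in the step `CS(=O)(=O)n1[cH:9][cH:4][cH:1][cH:7]1.COC(=O)[CH:6]=[O:2]>>COC(=O)[C@@H:6]1[C@@H:9]2N(S(C)(=O)=O)[C@@H:7]([CH:1]=[CH:4]2)[O:2]1`, and how high is its barrier?

The five-membered ring has a nitrogen that carries a methanesulfonyl group, and that nitrogen is bonded directly to C7 and C9, the two ring carbons that react. C6 is an aldehyde carbon: it is doubly bonded to O2, and it bears the ester group. Partner A is `CS(=O)(=O)n1[cH:9][cH:4][cH:1][cH:7]1`, which bears C1, C4, C7 and C9, and partner B is `COC(=O)[CH:6]=[O:2]`, which bears O2 and C6.

The step drawn here, read from left to right, is a hetero-Diels-Alder reaction of a diene with a heterodienophile.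

Two bonds have to form, C9-C6 and C7-O2. What else has to change? C9-C4 and C1-C7 each drop to a single bond, C6-O2 drops to a single bond, and C4-C1 rises to a double bond. In the product the nitrogen bridges C7 and C9, which are also linked through O2 and C6 and through C1 and C4.

How long are the new bonds at the saddle point? The optimised structure has 1.78 Å for C9-C6 and 1.98 Å for C7-O2 at the transition state, with a single imaginary frequency of 429i cm-1. Which of the two has come further? By bond order is meant the Wiberg bond order in the IAO basis, by charge the IAO charge, at B3LYP-D3(BJ)/def2-SVP. At the transition state, C7-O2 is less advanced than C9-C6, because the bond order of C7-O2 at the transition state, 0.42, is smaller than that of C9-C6, 0.68. In the calculation, C9-C6 has made 73% of its change in bond order at the transition state, and C7-O2 has made 47% of its change in bond order.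

Where between reactant and product does this structure lie? On average the two forming bonds stand at 60% of their change in bond order, and this is a central transition state. How many stages does the path have? Along the path the bonds change in one stage.

Which partner gives electrons? Partner A has given up 0.37 e of charge at the transition state, and partner B has taken up 0.37 e of charge at the transition state. At O2 the calculation shows O2 with a charge of -0.35 e at the reactant end of the path and O2 with a charge of -0.51 e at the transition state. For the frontier orbitals, the gap from the HOMO of partner A to the LUMO of partner B at B3LYP-D3(BJ)/def2-SVP, 3.9 eV, is smaller than the gap from the HOMO of partner B to the LUMO of partner A at B3LYP-D3(BJ)/def2-SVP, 7.2 eV.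

What does it cost to bend each partner into shape? Unless something else is named, an energy here is an electronic energy at ωB97M-V/def2-TZVP on geometries from B3LYP-D3(BJ)/def2-SVP in the gas phase and a barrier is counted from the separated molecules. For the two partners, the electronic distortion energy of partner A at B3LYP-D3(BJ)/def2-SVP in the gas phase, 41.8 kcal/mol, is larger than that of partner B, 27.2 kcal/mol. Once bent, they meet with an electronic interaction energy of -52.3 kcal/mol between the two distorted partners at the transition state at B3LYP-D3(BJ)/def2-SVP in the gas phase.

How high is the barrier? The computed step has a 20.5 kcal/mol barrier at ωB97M-V/def2-TZVP//B3LYP-D3(BJ)/def2-SVP in the gas phase, in electronic energy, above the separated molecules. Where does the step end? Its computed end comes with a reaction energy of 4.0 kcal/mol at ωB97M-V/def2-TZVP//B3LYP-D3(BJ)/def2-SVP in the gas phase, in electronic energy, between the separate, relaxed molecules of the two sides.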